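The bromo member: `Br[C:2]1=[CH:5][CH:4]=[CH:1][C@H:9]1[SiH3:7]>>Br[C:2]1([SiH3:7])[CH:9]=[CH:1][CH:4]=[CH:5]1`

The methoxy member: `CO[C:2]1=[CH:5][CH:4]=[CH:1][C@@H:9]1[SiH3:7]>>CO[C:2]1([SiH3:7])[CH:5]=[CH:4][CH:1]=[CH:9]1`

The pair shown is made of two reactions of a single class: from left to right as drawn, a [1,5]-sigmatropic shift of a silyl group around a cyclopentadiene ring each time.

Same in both: a five-membered carbon ring carrying a silyl group and one other group. On the left-hand side of the bromo member stands a cyclopentadiene with the silyl group on C9, which also holds a hydrogen, and bromine on its ring neighbour C2; the ring double bonds are C2-C5 and C4-C1. On the right-hand side, C2 holds both silicon and bromine, and C9 has no substituent but its hydrogen. The methoxy member is drawn the same way, with a methoxy group in place of bromine. In both reactions Si7-C2 forms and Si7-C9 breaks. C9-C1 and C5-C4 each rise to a double bond, while C2-C5 and C4-C1 each drop to a single bond. The changed group sits on C2 on both sides: on the left, on an atom whose bonds change and next to C9; on the right, on the atom bonded to Si7.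

Structures are not part of the comparison: reactants and products are those of B3LYP-D3(BJ)/def2-SVP, and so are the harmonic frequencies; reaction energies are ranked with their signs, the more negative being the lower, and not ranked at 1.0 kcal/mol or less apart; the reaction energies compared come from the single level B3LYP-D3(BJ)/def2-SVP, for the gas phase; right-hand side less left-hand side, taken between the reactant and the product, each at its lowest located minimum: that is either member's reaction energy; in the free energies the temperature is 298.15 K and each molecule is an ideal gas at 1 atm. Taken in electronic energy, the reaction energy is 2.7 kcal/mol in the bromo member's case and 14.8 kcal/mol in the methoxy member's; the two differ by 12.1 kcal/mol, with the bromo member the lower. The bromo member has a reaction energy of 2.8 kcal/mol in free energy, the methoxy member one of 14.6 kcal/mol; the bromo member's reaction energy is the lower of the two, by 11.8 kcal/mol. Subtracting the bromo member's reaction energy from the methoxy member's gives the energy of a formal exchange: the methoxy member's reaction forwards, the bromo member's backwards. As the kind of energy changes, the bromo member's reaction energy shifts by +0.1 kcal/mol, the methoxy member's by -0.2 kcal/mol: the difference goes from +12.1 kcal/mol to +11.8 kcal/mol, a change of 0.3 kcal/mol. For this class the count runs over 127 pairs, which draw on 106 reactions: by size, reaction energies shift by 0.3 kcal/mol in the median and differences change by 0.4 kcal/mol; eight in ten differences change by no more than 0.7 kcal/mol; a lower member can be named in electronic energy in 108 pairs: in free energy the same member is lower in 98, the other in none, and the call is too close in 10; this pair is part of that count. Looking ahead to the next pair of this class, take the difference as it stands in electronic energy and use that value in free energy: eight pairs out of ten stay within 0.7 kcal/mol; in 98 of the 108 ranked pairs the lower member stays the same; in this class one reaction energy alone shifts no more than a difference changes: 0.3 kcal/mol against 0.4 kcal/mol in the median; agreement between the two settings is counted; the accuracy of the harmonic treatment is a separate matter. In this pair the difference changes by 0.3 kcal/mol, within the rule's 0.7 kcal/mol; and the bromo member keeps the lower reaction energy from electronic energy to free energy.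

How often such an estimate holds was counted on some computed cases of the class; for further cases it may hold less often.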